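The trimethylsilyl member is `C[Si](C)(C)[N:1]=[N+:7]=[N-:4].C/[CH:6]=[CH:3]/C=O>>C[Si](C)(C)[N:1]1[N:7]=[N:4][C@@H:6](C)[C@@H:3]1C=O`, and the 4-fluorophenyl member is `Fc1ccc([N:1]=[N+:7]=[N-:4])cc1.C/[CH:6]=[CH:3]/C=O>>C[C@@H:6]1[N:4]=[N:7][N:1](c2ccc(F)cc2)[C@H:3]1C=O`. One class holds both reactions shown: taken from left to right as drawn, either one is a 1,3-dipolar cycloaddition of an azide to an alkene.

The alkene is the same in both reactions: `C/[CH:6]=[CH:3]/C=O`, with a methyl group on C6 and an aldehyde group on C3, the two ends of the double bond C3-C6. Its partner on the left-hand side is an azide, a chain of the three nitrogens N1, N7 and N4, in which N7 carries a formal positive charge and N4 a formal negative one: `C[Si](C)(C)[N:1]=[N+:7]=[N-:4]` in the trimethylsilyl member, `Fc1ccc([N:1]=[N+:7]=[N-:4])cc1` in the 4-fluorophenyl member. The right-hand side holds a single molecule, `C[C@@H:6]1[N:4]=[N:7][N:1]([Si](C)(C)C)[C@H:3]1C=O` in the trimethylsilyl member and `C[C@@H:6]1[N:4]=[N:7][N:1](c2ccc(F)cc2)[C@H:3]1C=O` in the 4-fluorophenyl member. Its ring has five atoms, N1, N7, N4, C6 and C3, and it carries no formal charge.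

Two bonds are new on the right-hand side of both reactions: N1-C3 and N4-C6. C3-C6 drops to a single bond, and N1-N7 drops to a single bond as well. No pair of atoms bonded on the left-hand side has lost its connection.

The one group that is changed sits on N1, an atom whose bonds change: the trimethylsilyl member has it bonded through silicon, the 4-fluorophenyl member through a ring carbon. On the left-hand side N1 is the end of the azide chain that bears the group; on the right-hand side it is the ring nitrogen bonded to C3 and N7. The fluorine of the 4-fluorophenyl group lies further off, on the ring carbon opposite the one bonded to N1.

Two reaction energies within 1.0 kcal/mol of each other are too close to call; otherwise the more negative one is named as the lower; in the solvent model no structure is relaxed again: reactants and products stand as optimised in the gas phase; what is compared throughout is the electronic reaction energy at B3LYP-D3(BJ)/def2-SVP; for both members the reaction energy is taken between the separate, relaxed molecules of the two sides, right-hand side less left-hand side. The reaction energies in the gas phase are -17.2 kcal/mol (the trimethylsilyl member) and -22.9 kcal/mol (the 4-fluorophenyl member); the two differ by 5.7 kcal/mol, with the 4-fluorophenyl member the lower. The trimethylsilyl member has a reaction energy of -16.9 kcal/mol in a conductor-like polarizable continuum model of toluene, the 4-fluorophenyl member one of -22.9 kcal/mol; the difference comes to 6.0 kcal/mol, and the lower value belongs to the 4-fluorophenyl member. Subtracting the trimethylsilyl member's reaction energy from the 4-fluorophenyl member's gives the energy of a formal exchange: the 4-fluorophenyl member's reaction forwards, the trimethylsilyl member's backwards. The trimethylsilyl member's reaction energy shifts by +0.3 kcal/mol between the gas phase and the conductor-like model of toluene; the 4-fluorophenyl member's shifts by 0.0 kcal/mol; with its sign, the difference is -5.7 kcal/mol before and -6.0 kcal/mol after the change, 0.3 kcal/mol apart. Within the class (837 counted pairs from 758 reactions), this change of medium shifts a reaction energy by 0.5 kcal/mol and the difference within a pair by 0.3 kcal/mol, median sizes; in eight pairs out of ten the difference changes by at most 0.7 kcal/mol; a lower member can be named in the gas phase in 574 pairs: in the conductor-like model of toluene the same member is lower in 541, the other in none, and the call is too close in 33; this pair is one of the pairs counted for the class. If a further pair from the class is to be judged, the difference in the gas phase is kept as the estimate in the conductor-like model of toluene, with 0.7 kcal/mol either way covering eight cases out of ten; of the 574 ranked pairs the ranking survives in 541; a difference changes by 0.3 kcal/mol in the median, a reaction energy on its own shifts by 0.5 kcal/mol: more, though not twice as much; the accuracy of the continuum model is not what these counts test. The rule, applied to this pair, misses by 0.3 kcal/mol, within the 0.7 kcal/mol allowed; and the 4-fluorophenyl member keeps the lower reaction energy from the gas phase to the conductor-like model of toluene.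

How often such an estimate holds was counted on some computed cases of the class; for further cases it may hold less often.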